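The reactant `CCC[C@H:9]1[CH2:3][C:5](=O)[O:2]1` is a four-membered ring of three carbons and one oxygen. C9 bears a propyl chain and one hydrogen, and it is bonded to the ring oxygen O2 and to the methylene carbon C3. C3 is joined to the carbonyl carbon C5, and C5 closes the ring through O2.

Which bonds change in this step? C3-C9 breaks and O2-C5 breaks. C3-C5 rises to a double bond, and C9-O2 rises to a double bond. The ring thus opens into two separate molecules, `CCCC=O` and `C=C=O`.

At which level was the geometry found? The saddle point and the minima on both sides were optimised at B3LYP-D3(BJ)/def2-SVP. Two further levels, ωB97X-D/def2-SVP and ωB97X-D/def2-TZVP, are single points on those geometries.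

That leaves three open questions. What does each single point do to the barrier of this one saddle point? How high is the barrier at each level? What reaction energy belongs to each level? Energies are given in electronic energy at B3LYP-D3(BJ)/def2-SVP in the gas phase, unless something else is named, and a barrier is counted from the reactant at its lowest located minimum.

The shifts settle the first question. With the functional changed and the basis set kept, going from B3LYP-D3(BJ)/def2-SVP to ωB97X-D/def2-SVP//B3LYP-D3(BJ)/def2-SVP, in electronic energy in the gas phase, raises the barrier, counted from the reactant at its lowest located minimum, by 8.2 kcal/mol. With both the functional and the basis set changed, going from B3LYP-D3(BJ)/def2-SVP to ωB97X-D/def2-TZVP//B3LYP-D3(BJ)/def2-SVP, in electronic energy in the gas phase, raises the barrier, counted from the reactant at its lowest located minimum, by 5.2 kcal/mol.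

How high, then, is the barrier itself? With the saddle point and the minima on both sides kept as optimised at B3LYP-D3(BJ)/def2-SVP, the barrier in electronic energy above the reactant at its lowest located minimum in the gas phase comes to 54.1 kcal/mol at B3LYP-D3(BJ)/def2-SVP, 62.4 kcal/mol at ωB97X-D/def2-SVP and 59.3 kcal/mol at ωB97X-D/def2-TZVP.

What remains is the energy between the two sides of the step. For the opening of the ring, the geometry's own level gives a reaction energy in electronic energy between the separate, relaxed molecules of the two sides at B3LYP-D3(BJ)/def2-SVP in the gas phase that comes to 30.9 kcal/mol. The first single point gives a reaction energy in electronic energy between the separate, relaxed molecules of the two sides at ωB97X-D/def2-SVP//B3LYP-D3(BJ)/def2-SVP in the gas phase that comes to 36.0 kcal/mol. The second single point gives a reaction energy in electronic energy between the separate, relaxed molecules of the two sides at ωB97X-D/def2-TZVP//B3LYP-D3(BJ)/def2-SVP in the gas phase that comes to 31.1 kcal/mol.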